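`[H]/N=[C:9](\C)[N+:6](=[CH2:7])/[C:4]([O-:5])=[CH:8]/O`

Let us start with the bonds. C8-C9 forms and C9-N6 breaks, and that is the whole of the making and breaking as drawn. We write the reactant as `[H]/N=[C:9](\C)[N+:6](=[CH2:7])/[C:4]([O-:5])=[CH:8]/O` and the product as `[H]/N=[C:9](\C)[CH:8](O)[C:4](=[O:5])[N:6]=[CH2:7]`. In the reactant, N6 bears a formal positive charge and holds three carbon neighbours: the methylene C7, the imidoyl carbon C9 with its methyl group, and C4. O5 on C4 bears the formal negative charge, and C4 is doubly bonded to C8, the carbon that bears the hydroxyl group. So the imidoyl group leaves N6 and arrives on C8, with C4 between the two. Around that shift the drawing rearranges itself. C8-C4 drops to a single bond. C4-O5 rises to a double bond, which gives a carbonyl group. Both formal charges are gone in the product, and C8 ends up with four single bonds.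

Now for what is open. How high is the saddle point for this migration? What does the product gain over the charged reactant? And, the question we really care about today, how does the answer depend on the level at which we ask it? The saddle point and the minima on both sides of it were optimised only at B3LYP-D3(BJ)/def2-SVP; every other level is a single point on those structures.

We need a convention for the energies: barriers are counted from the minimum at the reactant end of the path; unless something else is named they are given in electronic energy, in the gas phase, at B3LYP-D3(BJ)/def2-SVP. For the climb the calculation gives a 33.5 kcal/mol barrier in electronic energy above the minimum at the reactant end of the path at B3LYP-D3(BJ)/def2-SVP in the gas phase. Across the step we have a reaction energy of -30.2 kcal/mol in electronic energy between the minima at the two ends of the path at B3LYP-D3(BJ)/def2-SVP in the gas phase.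

Now we begin the tour of the other levels on the board. The migration comes with a 33.8 kcal/mol barrier in electronic energy above the minimum at the reactant end of the path at B3LYP/def2-SVP//B3LYP-D3(BJ)/def2-SVP in the gas phase. In other terms, at B3LYP-D3(BJ)/def2-SVP, in electronic energy, the D3(BJ) dispersion term moves the barrier, counted from the minimum at the reactant end of the path, by 0.3 kcal/mol, which counts as about the same. The reaction energy goes with it as a reaction energy of -30.5 kcal/mol in electronic energy between the minima at the two ends of the path at B3LYP/def2-SVP//B3LYP-D3(BJ)/def2-SVP in the gas phase.

We move one name along the board. Here the step shows a 34.9 kcal/mol barrier in electronic energy above the minimum at the reactant end of the path at M06-2X/def2-TZVP//B3LYP-D3(BJ)/def2-SVP in the gas phase. As for the shift, set against B3LYP-D3(BJ)/def2-SVP, M06-2X/def2-TZVP//B3LYP-D3(BJ)/def2-SVP raises the barrier, counted from the minimum at the reactant end of the path, by 1.4 kcal/mol, both in electronic energy in the gas phase. Between the two minima this level finds a reaction energy of -34.3 kcal/mol in electronic energy between the minima at the two ends of the path at M06-2X/def2-TZVP//B3LYP-D3(BJ)/def2-SVP in the gas phase.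

One name remains on the board. For the migration we write down a 33.0 kcal/mol barrier in electronic energy above the minimum at the reactant end of the path at ωB97M-V/def2-TZVP//B3LYP-D3(BJ)/def2-SVP in the gas phase. The two ends of the path are separated by a reaction energy of -38.7 kcal/mol in electronic energy between the minima at the two ends of the path at ωB97M-V/def2-TZVP//B3LYP-D3(BJ)/def2-SVP in the gas phase. And for the shift, set against B3LYP-D3(BJ)/def2-SVP, ωB97M-V/def2-TZVP//B3LYP-D3(BJ)/def2-SVP moves the barrier, counted from the minimum at the reactant end of the path, by 0.5 kcal/mol, which counts as about the same, both in electronic energy in the gas phase.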